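`O=[c:7]1[o:3][c:6](-c2ccccc2)[n:5][n:4]1-c1ccoc1`

I start with the ring as drawn. The ring has five atoms. It runs through C7, O3, C6, N5 and N4. C6 bears a phenyl group. N4 bears a furyl group. C7 bears the carbonyl oxygen outside the ring and is bonded to O3 and N4. N5 links C6 to N4.

I write the step down: `O=[c:7]1[o:3][c:6](-c2ccccc2)[n:5][n:4]1-c1ccoc1>>O=[C:7]=[O:3].c1ccc([C:6]#[N+:5][N-:4]c2ccoc2)cc1`. The step drawn here, read from left to right, is a loss of carbon dioxide from a 1,3,4-oxadiazol-2(3H)-one to a nitrile imine.

Two bonds break, C6-O3 and N4-C7. C7 leaves with O3 and the carbonyl oxygen. C6, N5 and N4 stay joined, with the phenyl group on C6 and the furyl group on N4. On the right, C6-N5 is drawn as a triple bond. N5 carries a formal positive charge and N4 a formal negative one.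

I take up a forecaster's reasoning from these structures alone. The forecaster reasoned that N4-C7 would be an amide-type linkage, with the lone pair on N4 delocalized into the carbonyl on C7. That bond should be reluctant to stretch. The forecaster thought that C6-O3 would be an ordinary ring single bond whose cleavage would be rewarded at once. As O3 departed, C6-N5 should tighten and the phenyl group on C6 should stabilize the developing cationic character there. C6-O3 would therefore change before N4-C7. The forecaster argued that the step would be strongly uphill. A stable ring would be traded for carbon dioxide and a high-energy dipole. The transition state should therefore resemble the products and lie late on the path. The forecaster expected one concerted stage with no discrete intermediate. The forecaster guessed a value for the barrier as well.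

Now I walk the path. I fix my terms. In what comes, energies are given in electronic energy at B3LYP-D3(BJ)/def2-SVP in the gas phase, unless something else is named, and a barrier is counted from the minimum at the reactant end of the path. For the bonds, by bond order is meant the Wiberg bond order in the IAO basis, by charge the IAO charge.

I watch C6-O3 and N4-C7 near the start of the stretch. 1% into the stretch of the path in which the bonds change, the electronic energy at B3LYP-D3(BJ)/def2-SVP in the gas phase stands at 12.6 kcal/mol above the minimum at the reactant end of the path; C6-O3 is 1.50 Å long (bond order 0.95), N4-C7 is 1.39 Å long (1.08).

Do the two bonds change in one go or one after the other? The blind forecast that C6-O3 would change before N4-C7 along the path holds: along the path C6-O3 changes before N4-C7. C6-O3 reaches half of its change at 29% of the stretch of the path in which the bonds change, and N4-C7 reaches half of its change at 55% of that stretch.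

Then I look at C6-O3 and N4-C7 again. 51% into the stretch of the path in which the bonds change, the electronic energy at B3LYP-D3(BJ)/def2-SVP in the gas phase stands at 53.1 kcal/mol above the minimum at the reactant end of the path; C6-O3 is 2.35 Å long (bond order 0.17), N4-C7 is 1.67 Å long (0.62).

The point at 51% of that stretch is not the path's end: its energy stands 14.7 kcal/mol above the minimum at the product end of the path. Next comes a reaction energy in electronic energy between the minima at the two ends of the path at B3LYP-D3(BJ)/def2-SVP in the gas phase that comes to 38.4 kcal/mol.

Where does the transition state lie? The transition state lies at 55% of the stretch of the path in which the bonds change. At the transition state, C6-O3 is further along than N4-C7. On its place along the path, the blind forecast that the transition state would be late holds: judged by how far the bond changes have come, the transition state is late.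

How high is the top of the path? The calculation gives a barrier in electronic energy above the minimum at the reactant end of the path at B3LYP-D3(BJ)/def2-SVP in the gas phase that comes to 53.2 kcal/mol. Beside it stands a barrier in electronic energy above the minimum at the reactant end of the path at ωB97M-V/def2-TZVP//B3LYP-D3(BJ)/def2-SVP in the gas phase that comes to 60.3 kcal/mol. The blind forecast of 39.0 kcal/mol for the barrier in electronic energy above the minimum at the reactant end of the path at B3LYP-D3(BJ)/def2-SVP in the gas phase was 14.2 kcal/mol too low.

How many stages does the path have? The blind forecast that the path would run in one stage holds: the path has a single stage.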